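The hydroxymethyl member: `CC[C:6]#[N+:7][N-:2]C.OC[C:1]#[CH:5]>>CC[c:6]1[n:7][n:2](C)[c:1](CO)[cH:5]1`

The ethoxy member: `CC[C:6]#[N+:7][N-:2]C.CCO[C:1]#[CH:5]>>CCO[c:1]1[n:2](C)[n:7][c:6](CC)[cH:5]1`

Taken from left to right as drawn, each of the two reactions is a 1,3-dipolar cycloaddition of a nitrile imine to an alkyne.

Same in both: the left-hand side holds one nitrile imine, with an ethyl group on C6, a methyl group on N2 and a triple bond between C6 and N7, plus an alkyne whose C5 carries a hydrogen and whose C1 carries the group that varies. N7 has a formal positive charge, N2 a formal negative one. The right-hand side of each reaction is a single neutral molecule with a ring of five atoms: C6, N7, N2, C1, C5. Two bonds are new there, C6-C5 and N2-C1, and they join the two left-hand molecules at both ends. Neither reaction breaks a bond outright. What is gone is the two triple bonds: C6-N7 and C5-C1 are triple on the left and ring bonds on the right. The formal charges are gone as well.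

The one change between the members is the group on C1. In the hydroxymethyl member, a methylene carbon is bonded to C1 and carries the hydroxyl oxygen. In the ethoxy member, an oxygen is bonded to C1 and carries the ethyl group. On both sides the group sits directly on C1, an atom whose bonds change: on an alkyne carbon on the left, on the ring carbon between N2 and C5 on the right.

Gas phase and electronic energy are common to the four reaction energies; the same structures, those optimised at B3LYP-D3(BJ)/def2-SVP, are used at both levels; lower means further towards the negative; at 1.0 kcal/mol or less apart, two reaction energies are too close to call; either member's reaction energy is a difference between the separate, relaxed molecules of the two sides: right-hand side less left-hand side.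

Taken at B3LYP/def2-SVP, the reaction energy is -108.1 kcal/mol in the hydroxymethyl member's case and -112.1 kcal/mol in the ethoxy member's: a difference of 4.0 kcal/mol, and the ethoxy member lies lower.

At B3LYP-D3(BJ)/def2-SVP the hydroxymethyl member shows a reaction energy of -114.9 kcal/mol, the ethoxy member one of -118.5 kcal/mol; the two differ by 3.6 kcal/mol, with the ethoxy member the lower.

The ethoxy member's reaction energy less the hydroxymethyl member's equals the energy of an exchange on paper, in which the ethoxy member's reaction runs forwards and the hydroxymethyl member's backwards.

As the level changes, the hydroxymethyl member's reaction energy shifts by -6.8 kcal/mol, the ethoxy member's by -6.4 kcal/mol; the difference between the two changes by 0.4 kcal/mol, from -4.0 kcal/mol to -3.6 kcal/mol.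

From 199 reactions of this class 190 pairs were formed and counted: 0.5 kcal/mol is the median size of a difference's change, 7.4 kcal/mol that of a reaction energy's shift; in eight pairs out of ten the change is 1.1 kcal/mol or less; of 147 pairs with a lower member at B3LYP/def2-SVP, that member is still the lower at B3LYP-D3(BJ)/def2-SVP in 132, the other one in none, and the call is too close in 15; this pair is one of the pairs counted for the class.

For one more pair from the class, no correction is applied: the difference at B3LYP/def2-SVP is taken over at B3LYP-D3(BJ)/def2-SVP, and eight times out of ten that misses by 1.1 kcal/mol or less; the lower member stays the lower in 132 of 147 pairs that can be ranked; one reaction energy alone shifts by 7.4 kcal/mol in the median, at least double the 0.5 kcal/mol of a difference; agreement between the two settings is counted; the accuracy of either level is a separate matter.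

The rule, applied to this pair, misses by 0.4 kcal/mol, within the 1.1 kcal/mol allowed; the ethoxy member stays the lower member, at B3LYP/def2-SVP and at B3LYP-D3(BJ)/def2-SVP.

How often such an estimate holds was counted on some computed cases of the class; for further cases it may hold less often.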